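Look at the step as drawn: `CS[C:4](=[S:7])[O:6][C:1](C)(C)[CH2:3]COC(C)=O>>CS[C:4]([SH:7])=[O:6].CC(=O)OC[CH:3]=[C:1](C)C`. C1 carries two methyl groups and O6, and O6 links it to C4. C4 carries S7 by a double bond, and it also carries a methylthio group. Next to C1 sits C3, which holds H3 and a methylene group leading on to an ester group. What has to change? The H3-S7 bond forms, H3-C3 breaks and C1-O6 breaks. C3-C1 rises to a double bond, O6-C4 rises to a double bond, and C4-S7 drops to a single bond. At the transition state the reacting atoms form a ring of six atoms. The step drawn here, read from left to right, is a Chugaev elimination.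

How high is the barrier? And when one saddle point can be quoted as several numbers, which one do you mean? Let us fix a convention: energies are given in electronic energy at ωB97M-V/def2-TZVP//B3LYP-D3(BJ)/def2-SVP in the gas phase and a barrier is counted from the reactant at its lowest located minimum, unless something else is named. For this saddle point the calculation gives a 33.5 kcal/mol barrier above the reactant at its lowest located minimum, in electronic energy at ωB97M-V/def2-TZVP//B3LYP-D3(BJ)/def2-SVP in the gas phase.

Now walk through the kinds of energy, one at a time. Next comes a 29.4 kcal/mol barrier above the reactant at its lowest located minimum, in electronic energy with zero-point energy at ωB97M-V/def2-TZVP//B3LYP-D3(BJ)/def2-SVP in the gas phase. After that you have a 29.9 kcal/mol barrier above the reactant at its lowest located minimum, in enthalpy at ωB97M-V/def2-TZVP//B3LYP-D3(BJ)/def2-SVP in the gas phase. The walk continues with a 27.4 kcal/mol barrier above the reactant at its lowest located minimum, in free energy (harmonic, 1 atm) at ωB97M-V/def2-TZVP//B3LYP-D3(BJ)/def2-SVP in the gas phase. What about the low modes? Their treatment appears in a 28.3 kcal/mol barrier above the reactant at its lowest located minimum, in free energy (low modes after Grimme, 1 atm) at ωB97M-V/def2-TZVP//B3LYP-D3(BJ)/def2-SVP in the gas phase.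

What is left? The standard state is the reference concentration or pressure to which a free energy refers, and for a dissolved species that reference is a concentration. The harmonic treatment now gives a 27.4 kcal/mol barrier above the reactant at its lowest located minimum, in free energy (harmonic, 1 M) at ωB97M-V/def2-TZVP//B3LYP-D3(BJ)/def2-SVP in the gas phase. The Grimme treatment gives a 28.3 kcal/mol barrier above the reactant at its lowest located minimum, in free energy (low modes after Grimme, 1 M) at ωB97M-V/def2-TZVP//B3LYP-D3(BJ)/def2-SVP in the gas phase.

Now hold the structures and change the method. One set of structures, the saddle point and the minima on both sides as optimised at B3LYP-D3(BJ)/def2-SVP, gives a barrier in electronic energy above the reactant at its lowest located minimum in the gas phase of 28.8 kcal/mol at B3LYP-D3(BJ)/def2-SVP, 25.7 kcal/mol at B3LYP-D3(BJ)/def2-TZVP, 34.2 kcal/mol at M06-2X/6-311+G(d,p), 33.8 kcal/mol at ωB97X-D/def2-SVP and 33.5 kcal/mol at ωB97M-V/def2-TZVP. How does each stand against the level of the geometry? First, going from B3LYP-D3(BJ)/def2-SVP to B3LYP-D3(BJ)/def2-TZVP//B3LYP-D3(BJ)/def2-SVP, in electronic energy in the gas phase, lowers the barrier, counted from the reactant at its lowest located minimum, by 3.1 kcal/mol. Next, going from B3LYP-D3(BJ)/def2-SVP to M06-2X/6-311+G(d,p)//B3LYP-D3(BJ)/def2-SVP, in electronic energy in the gas phase, raises the barrier, counted from the reactant at its lowest located minimum, by 5.4 kcal/mol. Finally, going from B3LYP-D3(BJ)/def2-SVP to ωB97X-D/def2-SVP//B3LYP-D3(BJ)/def2-SVP, in electronic energy in the gas phase, raises the barrier, counted from the reactant at its lowest located minimum, by 5.0 kcal/mol.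

Where does the step lead? The step has a reaction energy that comes to 3.4 kcal/mol between the minima at the two ends of the path, in electronic energy at ωB97M-V/def2-TZVP//B3LYP-D3(BJ)/def2-SVP in the gas phase. The same path has a reaction energy that comes to 1.3 kcal/mol between the minima at the two ends of the path, in electronic energy at B3LYP-D3(BJ)/def2-SVP in the gas phase.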